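Take `C[C:6]1=[CH:2][C:9](=O)[C@:5]1(C)c1ccncc1` and look at what sits around the carbonyl carbon C9. On one side of C9 stands C2, a ring carbon with one hydrogen and a double bond to C6, and C6 carries a methyl group. On the other side stands C5, which has no hydrogen: it holds a methyl group and the 4-pyridyl group, and it is bonded to both C6 and C9. The ketone ring in this drawing has four atoms.

All six compounds in the series have this frame and undergo the same reaction, drawn here for the 4-pyridyl member: `C[C:6]1=[CH:2][C:9](=O)[C@:5]1(C)c1ccncc1>>C/[C:6]([CH:2]=[C:9]=O)=[C:5](/C)c1ccncc1`. C9-C5 breaks and the ring opens to a chain. C2-C6 drops to a single bond, while C9-C2 and C6-C5 each rise to a double bond. The product `C/[C:6]([CH:2]=[C:9]=O)=[C:5](/C)c1ccncc1` ends in a ketene, with C9 double-bonded to both C2 and its oxygen.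

Only the group on C5 differs from member to member. That places the varied group directly on a reacting atom: C5 belongs to the bond that breaks and to one of the two bonds that rise to a double bond. The members can be sorted by the atom that the group puts on C5. The 4-pyridyl member puts a ring carbon there. The bromo member `CC1=CC(=O)[C@@]1(C)Br`, the fluoro member `CC1=CC(=O)[C@@]1(C)F` and the chloro member `CC1=CC(=O)[C@@]1(C)Cl` each put a halogen there. The trimethylsilyl member `CC1=CC(=O)[C@]1(C)[Si](C)(C)C` puts a silicon there. The trifluoromethyl member `CC1=CC(=O)[C@]1(C)C(F)(F)F` again puts a carbon there, this one bearing three fluorines.

Anyone planning to open such a ring has plain questions. How high is the barrier in each member? Which other quantity moves along with it: the reaction energy, the length of C9-C5 at the transition state, or the charge on C5 there?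

For all that comes, barriers are counted from the minimum at the reactant end of the path; unless something else is named they are given in electronic energy, in the gas phase, at ωB97M-V/def2-TZVP//B3LYP-D3(BJ)/def2-SVP.

In the calculation, the 4-pyridyl and bromo members make a pair: the barrier in electronic energy above the minimum at the reactant end of the path at ωB97M-V/def2-TZVP//B3LYP-D3(BJ)/def2-SVP in the gas phase for the 4-pyridyl member, 29.4 kcal/mol, and that for the bromo member, 30.3 kcal/mol, are about the same. The fluoro and chloro members make another: the barrier in electronic energy above the minimum at the reactant end of the path at ωB97M-V/def2-TZVP//B3LYP-D3(BJ)/def2-SVP in the gas phase for the fluoro member, 29.6 kcal/mol, and that for the chloro member, 29.7 kcal/mol, are about the same. A third pair brings in the silicon group: the barrier in electronic energy above the minimum at the reactant end of the path at ωB97M-V/def2-TZVP//B3LYP-D3(BJ)/def2-SVP in the gas phase for the trifluoromethyl member, 31.3 kcal/mol, is lower than that for the trimethylsilyl member, 34.1 kcal/mol. The calculation shows a range of 4.7 kcal/mol between the lowest and the highest value of the barrier in electronic energy above the minimum at the reactant end of the path at ωB97M-V/def2-TZVP//B3LYP-D3(BJ)/def2-SVP in the gas phase in the series.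

Now the other end of the path, the opened chain set against the ring. Computed for the pyridine-bearing compound, there is a reaction energy of 2.2 kcal/mol in electronic energy between the minima at the two ends of the path at ωB97M-V/def2-TZVP//B3LYP-D3(BJ)/def2-SVP in the gas phase for the 4-pyridyl member. Among the halogens the calculation has a reaction energy of 4.1 kcal/mol in electronic energy between the minima at the two ends of the path at ωB97M-V/def2-TZVP//B3LYP-D3(BJ)/def2-SVP in the gas phase for the bromo member, beside a reaction energy of 1.7 kcal/mol in electronic energy between the minima at the two ends of the path at ωB97M-V/def2-TZVP//B3LYP-D3(BJ)/def2-SVP in the gas phase for the fluoro member and a reaction energy of 3.1 kcal/mol in electronic energy between the minima at the two ends of the path at ωB97M-V/def2-TZVP//B3LYP-D3(BJ)/def2-SVP in the gas phase for the chloro member. The two groups still open come with a reaction energy of 5.3 kcal/mol in electronic energy between the minima at the two ends of the path at ωB97M-V/def2-TZVP//B3LYP-D3(BJ)/def2-SVP in the gas phase for the trimethylsilyl member and a reaction energy of 4.9 kcal/mol in electronic energy between the minima at the two ends of the path at ωB97M-V/def2-TZVP//B3LYP-D3(BJ)/def2-SVP in the gas phase for the trifluoromethyl member.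

Does the reaction energy go along with the barrier here?

Among the six members, in every pair that differs in both, the lower barrier in electronic energy above the minimum at the reactant end of the path at ωB97M-V/def2-TZVP//B3LYP-D3(BJ)/def2-SVP in the gas phase goes with the lower reaction energy between the minima at the two ends of the path; in one further pair the barrier differs though the reaction energy does not.

Next comes the bond that breaks. How long is C9-C5 at the transition state in each member? In rising order of the length of C9-C5 at the transition state: the fluoro member, 2.11 Å, and the bromo member, 2.12 Å, and the chloro member, 2.12 Å, about the same; the 4-pyridyl member, 2.17 Å, and the trifluoromethyl member, 2.17 Å, and the trimethylsilyl member, 2.17 Å, about the same.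

And does that distance go along with the barrier?

Among the six members, in every pair that differs in both, the lower barrier in electronic energy above the minimum at the reactant end of the path at ωB97M-V/def2-TZVP//B3LYP-D3(BJ)/def2-SVP in the gas phase goes with the shorter C9-C5 distance at the transition state; in three further pairs the barrier differs though that distance does not.

Now to the charges, where charges are IAO charges and bond orders are Wiberg bond orders in the IAO basis, at B3LYP-D3(BJ)/def2-SVP. C5 is the atom that carries the varied group, and the question is what charge it has at the transition state from one member to the next. In rising order of the charge on C5 at the transition state: the trimethylsilyl member, -0.35 e; the trifluoromethyl member, -0.15 e; the bromo member, -0.12 e; the 4-pyridyl member, -0.08 e, and the chloro member, -0.07 e, about the same; the fluoro member, 0.21 e.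

Does that charge go along with the barrier?

Among the six members, in every pair that differs in both, the lower barrier in electronic energy above the minimum at the reactant end of the path at ωB97M-V/def2-TZVP//B3LYP-D3(BJ)/def2-SVP in the gas phase goes with the more positive charge on C5 at the transition state.

One more point concerns where the saddle point stands along the path, and the two halogen compounds paired above make a useful contrast. The transition state of the fluoro member is central, and the transition state of the chloro member is late.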